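Which bonds change when methanol meets this ketone, and how high is the barrier of that step?

Start with what sits at the reacting atoms, as drawn: `[CH3:3][OH:5].COC[C:2](C(OC)OC)=[O:8]>>[CH2:3]=[O:5].COC[C@H:2](C(OC)OC)[OH:8]`.

As drawn, from left to right, this step is an uncatalysed transfer of two hydrogens from an alcohol to a carbonyl group.

The alcohol is methanol, `[CH3:3][OH:5]`. Its carbon C3 carries three hydrogens, H3 among them, and the oxygen O5, and O5 carries H5. The two named hydrogens therefore sit on neighbouring atoms, one on carbon and one on oxygen. The other two hydrogens on C3 stay where they are.

The carbonyl partner is the ketone `COC[C:2](=[O:8])C(OC)OC`. Its carbonyl carbon C2 is double-bonded to O8 and has two carbon neighbours. One neighbour is a methylene carbon bearing a methoxy group. The other bears one hydrogen and two methoxy groups, and this is the dimethyl acetal end of the molecule. C2 and O8 bear no hydrogen as drawn. None of the bonds in the three methoxy groups changes.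

Now the changes themselves. H3 moves from C3 to C2, and H5 moves from O5 to O8. The H3-C3 bond breaks and the O5-H5 bond breaks. On the ketone side, the new bond H3-C2 forms, and the new bond H5-O8 forms. Between the atoms of the old alcohol group, C3-O5 rises to a double bond, which makes methanol into formaldehyde, `[CH2:3]=[O:5]`. Between the atoms of the old carbonyl group, C2-O8 drops to a single bond. The new molecule is the secondary alcohol `COC[C@@H:2]([OH:8])C(OC)OC`, in which C2 now bears the former H3 and a hydroxyl group made of O8 and the former H5, drawn with a defined configuration at C2.

Both barriers count from the separated molecules, at B3LYP-D3(BJ)/def2-SVP, with geometries and harmonic frequencies of that level, as ideal gases at 298.15 K and 1 atm each; in this class two molecules meet at the saddle point.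

A Gibbs free energy of activation adds to the electronic barrier the changes in zero-point energy, thermal enthalpy and, times minus the temperature, entropy.

18.2 kcal/mol in electronic energy, 29.2 kcal/mol in free energy: a correction of +11.0 kcal/mol.

The entropy term alone comes to +14.1 kcal/mol: at the saddle point two molecules move as one unit, and free motion has turned into vibration.

Four in five of 91 counted reactions of the class show a correction from +8.9 kcal/mol to +10.4 kcal/mol, median +9.7 kcal/mol; here it lies over that range.

What to try on a further reaction of the class: add 9.7 kcal/mol, allow a margin of 0.8 kcal/mol; at least four cases in five stayed inside that.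

Here: 27.9 kcal/mol by the sum, 29.2 kcal/mol by the calculation: 1.3 kcal/mol apart, outside the margin.

How often such an estimate holds was counted on some computed cases of the class; for further cases it may hold less often.

On the same geometries the more reliable ωB97M-V/def2-TZVP gives this step an electronic barrier of 28.8 kcal/mol.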